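Take the step `CC[C:2][N:8](C)C.C1CC1[SiH3:7]>>CC[C@@H:2]([N:8](C)C)[SiH2:7]C1CC1`: which bonds change, where between reactant and product does the transition state lie, and what energy does the step take?

C2-Si7 and C2-H7 have to form, and Si7-H7 has to break. The step drawn here, read from left to right, is an insertion of a singlet carbene into the Si-H bond of a hydrosilane. Partner A is `CC[C:2][N:8](C)C`, which bears C2 and N8, and partner B is `[SiH3:7]C1CC1`, which bears H7 and Si7. In partner A, C2 is bonded to an ethyl group and to N8, which carries two methyl groups. In partner B, Si7 carries a cyclopropyl group and two hydrogens beside H7. In the product, C2 holds the ethyl group, N8, Si7 and the former H7. The open questions are these: how long are the three bonds at the saddle point, which new bond at C2 has come further, and which partner gives electrons?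

The optimised structure of the transition state has 2.02 Å for C2-Si7 and 1.81 Å for C2-H7 and 1.62 Å for Si7-H7 at the transition state. The path opens with an Si7-H7 distance of 1.49 Å at the reactant end of the path and ends with a C2-Si7 distance of 1.92 Å at the product end of the path and a C2-H7 distance of 1.12 Å.

How far has each bond come? Here charges are IAO charges and bond orders are Wiberg bond orders in the IAO basis, at B3LYP-D3(BJ)/def2-SVP. The saddle point carries C2-Si7 with a bond order of 0.62 at the transition state, C2-H7 with a bond order of 0.28 and Si7-H7 with a bond order of 0.57. In terms of progress, C2-Si7 has covered 62% of the way to its product bond order, and the three forming and breaking bonds have made 44% of their change in bond order on average. At the transition state, C2-H7 is less advanced than C2-Si7, and at the transition state, Si7-H7 is less advanced than C2-Si7. Where does that place it on the path? This is a central transition state.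

Which partner gives electrons? In the calculation, partner A has given up 0.12 e of charge at the transition state, and partner B has taken up 0.12 e of charge at the transition state. The frontier orbitals of the separate partners offer two pairings, and the gap from the HOMO of partner B to the LUMO of partner A at B3LYP-D3(BJ)/def2-SVP, 8.1 eV, is larger than the gap from the HOMO of partner A to the LUMO of partner B at B3LYP-D3(BJ)/def2-SVP, 5.9 eV.

Which motion crosses the saddle point? The structure has a single imaginary frequency of 257i cm-1, and C2-H7 makes up 79% of the stretching of the three forming and breaking bonds in the imaginary mode.

What does it cost to bend each partner into shape? Energies enter at this point. The setting, unless another is named: electronic energy, ωB97M-V/def2-TZVP//B3LYP-D3(BJ)/def2-SVP, the gas phase, with a barrier measured from the separated molecules. The electronic distortion energy of partner A at B3LYP-D3(BJ)/def2-SVP in the gas phase, 5.2 kcal/mol, is smaller than that of partner B, 15.9 kcal/mol. Against this stands an electronic interaction energy of -23.1 kcal/mol between the two distorted partners at the transition state at B3LYP-D3(BJ)/def2-SVP in the gas phase.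

How high is the barrier? The calculation gives a barrier that comes to -0.2 kcal/mol in electronic energy above the separated molecules at ωB97M-V/def2-TZVP//B3LYP-D3(BJ)/def2-SVP in the gas phase. The step proper comes out with a barrier that comes to 5.0 kcal/mol in electronic energy above the complex of the two partners at ωB97M-V/def2-TZVP//B3LYP-D3(BJ)/def2-SVP in the gas phase. The minus sign means that the saddle point lies below the separated molecules, which first bind to a complex 5.2 kcal/mol below them.

Where does the step end? For the whole step, the calculation arrives at a -54.1 kcal/mol reaction energy in electronic energy between the separate, relaxed molecules of the two sides at ωB97M-V/def2-TZVP//B3LYP-D3(BJ)/def2-SVP in the gas phase.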